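The bonds to be made and broken are read from `C[C@@H:6]1[CH:9]=[C:7](c2ccccc2Cl)[CH2:5][N:2]=[N:3]1>>C/[CH:6]=[CH:9]\[C:7](c1ccccc1Cl)=[CH2:5].[N:2]#[N:3]`: C6-N3 and C5-N2 break, and no two atoms that stand apart on the left are joined on the right. As drawn, from left to right, this step is a retro-Diels-Alder loss of dinitrogen from a 3,6-dihydropyridazine to a diene. The reactant `C[C@@H:6]1[CH:9]=[C:7](c2ccccc2Cl)[CH2:5][N:2]=[N:3]1` is one molecule, a six-membered ring of four carbons and two nitrogens. In that ring N2 and N3 share a double bond, and so do C9 and C7. C6 is a stereocentre bearing a methyl group and one hydrogen, and C5 is a methylene carbon bearing two hydrogens. C7 bears the ortho-chlorophenyl group, and C9 bears one hydrogen. The product side holds two molecules. One is dinitrogen, `[N:2]#[N:3]`, where N2-N3 rises to a triple bond. The other is the open-chain diene `[CH2:5]=[C:7](/[CH:9]=[CH:6]\C)c1ccccc1Cl`, whose four-carbon chain runs C5, C7, C9, C6. Within it C6-C9 rises to a double bond, C7-C5 rises to a double bond, and C9-C7 drops to a single bond. C5 is now a terminal methylene. The stereocentre at C6 is gone: the C6-C9 double bond is drawn cis, with the methyl group on C6 and C7 on the same side. A single level serves throughout, B3LYP-D3(BJ)/def2-SVP in the gas phase, for geometries and harmonic frequencies too; both reaction energies are differences between the separate, relaxed molecules of the two sides, product side less reactant side; in this class one molecule becomes two. This step's reaction energy is -28.3 kcal/mol in electronic energy and -32.3 kcal/mol with zero-point energy: a correction of -4.0 kcal/mol. Zero-point energy is what vibrations hold even at absolute zero; one molecule ends as two, so some vibrations have turned into free motion, and the product side holds less zero-point energy. For the 8,144 computed steps of whatever class in which one molecule becomes two, the largest with 24 non-hydrogen atoms, the corrections have their median at -3.8 kcal/mol; -5.0 kcal/mol to -2.4 kcal/mol holds four in five; where no class is known, take 3.8 kcal/mol off the electronic reaction energy and keep a margin of 1.4 kcal/mol. Set apart as this class, 345 counted steps show a median correction of -4.0 kcal/mol, with -4.3 kcal/mol to -3.7 kcal/mol for four in five; the step told here stands inside that range. To estimate the reaction energy with zero-point energy of a further step of this class, take 4.0 kcal/mol off its electronic reaction energy and allow 0.3 kcal/mol, that range's farthest reach from its median; a margin here is on the correction alone, not on the reaction energy's own accuracy. The coarser rule, worked on this step, gives -32.1 kcal/mol where the calculation has -32.3 kcal/mol: 0.2 kcal/mol apart, inside the coarser rule's margin of 1.4 kcal/mol. With the class's median, -28.3 kcal/mol less 4.0 kcal/mol, the estimate for this step, -32.3 kcal/mol, meets the computed value to the tenth; here the class's rule comes nearer.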